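`C[C@@H:4]1[S:9][CH:8]=[C:1]1c1c(F)c(F)c(F)c(F)c1F`

The one bond that has to break is S9-C4, and we write the whole step on the board: `C[C@@H:4]1[S:9][CH:8]=[C:1]1c1c(F)c(F)c(F)c(F)c1F>>C/[CH:4]=[C:1](\c1c(F)c(F)c(F)c(F)c1F)[CH:8]=[S:9]`.

Let us read the left side slowly. S9, C8, C1 and C4 make a ring of four atoms, with a double bond between C8 and C1, a methyl group on C4 and a pentafluorophenyl group on C1. Now the right side. The ring is gone, and a chain runs from the methyl group through C4 and C1 to C8 and ends at S9. No bond forms between atoms that stood apart on the left. The remaining changes lie in bonds already present. C1-C4 rises to a double bond. C8-C1 drops to a single bond. S9-C8 rises to a double bond.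

The step drawn here, read from left to right, is a four-electron ring opening of a 2H-thiete.

So we have three questions for the calculation. How high does the saddle point stand between these two minima? How far does that height differ from level to level? And where does the product lie against the reactant?

Our structures are the saddle point and the minima on both sides as optimised at B3LYP-D3(BJ)/def2-SVP. Every other level on the board is a single-point energy on those structures. One convention for everything we write down: what follows is electronic energy at B3LYP-D3(BJ)/def2-SVP in the gas phase, with each barrier counted from the reactant at its lowest located minimum, wherever nothing else is named.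

We take the shifts ahead of the barriers, and we start with the first of the other levels. With B3LYP-D3(BJ)/def2-SVP as the reference, B3LYP/6-31G(d)//B3LYP-D3(BJ)/def2-SVP moves the barrier, counted from the reactant at its lowest located minimum, by no more than 0.1 kcal/mol, in electronic energy in the gas phase: the two values count as about the same. On to the second. With B3LYP-D3(BJ)/def2-SVP as the reference, B3LYP-D3(BJ)/6-31G(d)//B3LYP-D3(BJ)/def2-SVP moves the barrier, counted from the reactant at its lowest located minimum, by no more than 0.3 kcal/mol, in electronic energy in the gas phase: the two values count as about the same. Two levels remain, each with its own functional and its own basis set. With B3LYP-D3(BJ)/def2-SVP as the reference, M06-2X/6-311+G(d,p)//B3LYP-D3(BJ)/def2-SVP gives a barrier, counted from the reactant at its lowest located minimum, that is 4.7 kcal/mol higher, in electronic energy in the gas phase. We close the round with the fourth. With B3LYP-D3(BJ)/def2-SVP as the reference, ωB97M-V/def2-TZVP//B3LYP-D3(BJ)/def2-SVP gives a barrier, counted from the reactant at its lowest located minimum, that is 5.5 kcal/mol higher, in electronic energy in the gas phase.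

With the shifts on the board, how high is the saddle point itself? One set of structures, the saddle point and the minima on both sides as optimised at B3LYP-D3(BJ)/def2-SVP, gives a barrier in electronic energy above the reactant at its lowest located minimum in the gas phase of 22.7 kcal/mol at B3LYP-D3(BJ)/def2-SVP, 22.6 kcal/mol at B3LYP/6-31G(d), 22.4 kcal/mol at B3LYP-D3(BJ)/6-31G(d), 27.4 kcal/mol at M06-2X/6-311+G(d,p) and 28.2 kcal/mol at ωB97M-V/def2-TZVP.

Now the other end of the path, where the chain lies against the ring, with the levels in the same order. We begin with the level of our structures, which assigns the step a reaction energy that comes to -4.0 kcal/mol between the reactant and the product, each at its lowest located minimum, in electronic energy at B3LYP-D3(BJ)/def2-SVP in the gas phase. The first of the other levels assigns it a reaction energy that comes to -3.3 kcal/mol between the reactant and the product, each at its lowest located minimum, in electronic energy at B3LYP/6-31G(d)//B3LYP-D3(BJ)/def2-SVP in the gas phase. The second brings a reaction energy that comes to -4.2 kcal/mol between the reactant and the product, each at its lowest located minimum, in electronic energy at B3LYP-D3(BJ)/6-31G(d)//B3LYP-D3(BJ)/def2-SVP in the gas phase. The third brings a reaction energy that comes to -2.0 kcal/mol between the reactant and the product, each at its lowest located minimum, in electronic energy at M06-2X/6-311+G(d,p)//B3LYP-D3(BJ)/def2-SVP in the gas phase. To close the round we write down a reaction energy that comes to -0.8 kcal/mol between the reactant and the product, each at its lowest located minimum, in electronic energy at ωB97M-V/def2-TZVP//B3LYP-D3(BJ)/def2-SVP in the gas phase.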